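On seeing the two sides of `[Br-:2].CC(C)(C)[CH2:5][Br:4]>>CC(C)(C)[CH2:5][Br:2].[Br-:4]`, the forecaster thought of a bimolecular substitution in which the entering and the leaving atom are the same element. The forecaster reasoned that the products are only the reactants with their labels exchanged. By that symmetry the saddle point should lie midway along the path, and the two carbon-bromine distances were expected to be equal there. The forecaster pictured C5 in a trigonal arrangement with its two hydrogens and the quaternary carbon. The three methyl groups on that neighbouring carbon were expected to stand in the way of the incoming anion, and the forecaster argued that they would press on the departing one as well. The forecaster concluded that the barrier should exceed that of an unbranched primary bromide, and it reasoned that the cost of bringing two species together would add to it. For the distances, the forecaster assumed an ordinary stretch of each partial bond over its resting length, and it thought that the methyl groups might add a further small stretch.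

The drawn structures fix the bookkeeping. Br2-C5 forms and C5-Br4 breaks, and nothing else in the skeleton changes. In naming the two reacting species, partner A is `[Br-]`, which bears Br2, and partner B is `CC(C)(C)CBr`, which bears Br4 and C5. Along the computed path, the path has a single stage.

Geometry comes next. The breaking bond starts with C5-Br4 at 2.00 Å at the reactant end of the path. The optimised saddle point has Br2-C5 at 2.67 Å at the transition state. On this forming bond, the forecast of 2.48 Å for Br2-C5 was 0.19 Å too short. The other contact appears as C5-Br4 at 2.77 Å. The forecast of 2.48 Å for C5-Br4 was 0.29 Å too short.

How far the two bonds have come is a matter of bond order; here by bond order is meant the Wiberg bond order in the IAO basis, by charge the IAO charge, at B3LYP-D3(BJ)/ma-def2-SVP (with p functions on hydrogen). At the saddle point the calculation finds a Br2-C5 bond order of 0.41 at the transition state and a C5-Br4 bond order of 0.32. In terms of progress, Br2-C5 stands at 43% of its change in bond order, while C5-Br4 stands at 67% of its change in bond order. Over both bonds, the two forming and breaking bonds have made 55% of their change in bond order on average. As to where the saddle point lies on the path, the blind forecast that the transition state would be central holds: this is a central transition state.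

The charges tell where the negative charge sits. The path begins from Br2 with a charge of -0.98 e at the reactant end of the path and Br4 with a charge of -0.16 e. The saddle point shows Br2 with a charge of -0.69 e at the transition state and Br4 with a charge of -0.74 e.

The remaining question is the height of the barrier, and a convention is needed for it: barriers are counted from the separated molecules; the geometries were optimised in that medium too; unless something else is named they are given in free energy (low modes after Grimme, 1 atm), in a conductor-like polarizable continuum model of acetonitrile, at ωB97M-V/def2-TZVP//B3LYP-D3(BJ)/ma-def2-SVP (with p functions on hydrogen). The electronic cost can be split between the partners: the electronic distortion energy of partner A at B3LYP-D3(BJ)/ma-def2-SVP (with p functions on hydrogen) in a conductor-like polarizable continuum model of acetonitrile, 0.0 kcal/mol, is smaller than that of partner B, 30.2 kcal/mol. Against this stands an electronic interaction energy of -8.8 kcal/mol between the two distorted partners at the transition state at B3LYP-D3(BJ)/ma-def2-SVP (with p functions on hydrogen) in a conductor-like polarizable continuum model of acetonitrile. The two sides of the exchange are linked by a reaction energy in free energy (low modes after Grimme, 1 atm) between the separate, relaxed molecules of the two sides at ωB97M-V/def2-TZVP//B3LYP-D3(BJ)/ma-def2-SVP (with p functions on hydrogen) in a conductor-like polarizable continuum model of acetonitrile that comes to 0.0 kcal/mol. For the climb itself the computed result is a barrier of 32.5 kcal/mol in free energy (low modes after Grimme, 1 atm) above the separated molecules at ωB97M-V/def2-TZVP//B3LYP-D3(BJ)/ma-def2-SVP (with p functions on hydrogen) in a conductor-like polarizable continuum model of acetonitrile. The blind forecast of 28.5 kcal/mol for the barrier in free energy (low modes after Grimme, 1 atm) above the separated molecules at ωB97M-V/def2-TZVP//B3LYP-D3(BJ)/ma-def2-SVP (with p functions on hydrogen) in a conductor-like polarizable continuum model of acetonitrile was 4.0 kcal/mol too low.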